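Stand with me at the reactant end of the path, where all bonds are still as drawn. You have two molecules. One is `C/[N+:9]([CH2-:7])=[CH:8]\C#N`, in which N9 carries a formal positive charge and a methyl group, the methylene carbon C7 carries the formal negative charge, and C8 bears a cyano group. The other is the alkene `C/[CH:2]=[CH:4]/C#N`, with a methyl group on C2 and a cyano group on C4. The product is `C[N:9]1[CH2:7][C@@H:4](C#N)[C@H:2](C)[C@@H:8]1C#N`, a saturated ring of five atoms that holds one nitrogen.

What has to happen to get there? Read it off the drawings. C8-C2 forms and C7-C4 forms, and these two new bonds close the ring. C2-C4 drops to a single bond, and so does N9-C8. The calculation locates this ring closure through an exo transition state.

That leaves you with three questions. Where on the path does the transition state lie? How high is it? And where do the two new bonds stand at each place that you stop to look?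

Two conventions come next, and then we walk. On the bonds, the bond orders are of Wiberg's kind, in the IAO basis and the charges are IAO charges. On the energies, energies are given in electronic energy at B3LYP-D3(BJ)/def2-SVP in the gas phase, unless something else is named, and a barrier is counted from the complex of the two partners.

Is there any stop on the way, any intermediate? According to the calculation, the path has a single stage. Now for the place of the top: the transition state lies at 39% of the stretch of the path in which the bonds change. And how is that place to be judged? Here judged by how far the bond changes have come, the transition state is early.

How high is the top? The path itself has a 5.1 kcal/mol barrier in electronic energy above the complex of the two partners at B3LYP-D3(BJ)/def2-SVP in the gas phase. A single-point energy on the same geometry yields a 6.1 kcal/mol barrier in electronic energy above the complex of the two partners at ωB97M-V/def2-TZVP//B3LYP-D3(BJ)/def2-SVP in the gas phase.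

Now walk past the top and look at the two carbon-carbon contacts, their lengths and their bond orders. At this stop, 51% into the stretch of the path in which the bonds change, the electronic energy at B3LYP-D3(BJ)/def2-SVP in the gas phase stands at 3.7 kcal/mol above the complex of the two partners; C8-C2 is 2.14 Å long (bond order 0.48), C7-C4 is 2.33 Å long (0.39).

You can also ask of each new bond where its own midpoint falls. For the bond at the cyano-bearing carbon of the first molecule, C8-C2 reaches half of its change at 51% of the stretch of the path in which the bonds change. For the bond at the methylene carbon, C7-C4 reaches half of its change at 58% of that stretch.

What is left to look at? Go on to the product end of the stretch and put the same question to the same two contacts, with an eye on the energy as well. There, 98% into the stretch of the path in which the bonds change, the electronic energy at B3LYP-D3(BJ)/def2-SVP in the gas phase stands at 30.9 kcal/mol below the complex of the two partners; C8-C2 is 1.65 Å long (bond order 0.90), C7-C4 is 1.73 Å long (0.87).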